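The bonds to be made and broken are read from the reaction as drawn: `COC(=O)[C:11]1=[CH:5][C@H:7]2[C:3](=O)[O:4][C@@H:8]1[CH:10]=[C:1]2C(C)=O>>COC(=O)[c:11]1[cH:5][cH:7][c:1](C(C)=O)[cH:10][cH:8]1.O=[C:3]=[O:4]`. As drawn, from left to right, this step is a retro-Diels-Alder loss of carbon dioxide from the bicyclic adduct of a 2-pyrone and an alkyne. C7-C3 and C8-O4 are the two bonds that break, and every atom pair joined in the products is already joined in the reactant. The reactant, `COC(=O)[C:11]1=[CH:5][C@H:7]2[C:3](=O)[O:4][C@@H:8]1[CH:10]=[C:1]2C(C)=O`, is a bicycle with two bridgehead carbons, C7 and C8, linked by three bridges. One bridge is a lactone unit: the carbonyl carbon C3 is bonded to C7, and the ring oxygen O4 is bonded to C8. Another bridge runs from C7 through C5 and C11 to C8, with a double bond between C5 and C11 and the methyl ester group on C11. The remaining bridge runs from C7 through C1 and C10 to C8, with a double bond between C1 and C10 and the acetyl group on C1. C7 and C8 each carry one hydrogen and are stereocentres as drawn. The product side holds two molecules. One is `COC(=O)[c:11]1[cH:5][cH:7][c:1](C(C)=O)[cH:10][cH:8]1`, a benzene ring with the ester group on C11 and the acetyl group para to it on C1. The other is `O=[C:3]=[O:4]`, carbon dioxide, made up of C3, O4 and the carbonyl oxygen of the lactone. O4-C3 rises to a double bond. C5-C11 and C1-C10, drawn double in the reactant, are ring bonds of the benzene in the product, as are C7-C5, C7-C1, C11-C8 and C8-C10, drawn single in the reactant. The class is one in which one molecule becomes two; both reaction energies are differences between the separate, relaxed molecules of the two sides, product side less reactant side; the geometries, the harmonic frequencies and the energies all come from one level, B3LYP-D3(BJ)/def2-SVP in the gas phase. The correction of this step is -2.0 kcal/mol: its reaction energy is -46.4 kcal/mol in electronic energy and -48.4 kcal/mol with zero-point energy. Every vibration keeps some energy even at absolute zero, its zero-point energy; two molecules made from one have fewer vibrations together than the one had. Whatever the class, over 8,144 computed steps in which one molecule becomes two, the largest with 24 non-hydrogen atoms, the correction has a median of -3.8 kcal/mol, and four in five lie between -5.0 kcal/mol and -2.4 kcal/mol; for a step whose class is not counted, that gives: electronic reaction energy less 3.8 kcal/mol, margin 1.4 kcal/mol. Within the class, over 367 counted steps, the correction has its median at -2.1 kcal/mol; -2.4 kcal/mol to -1.6 kcal/mol holds four of five; this step's own correction lies inside that range. With the class known, take 2.1 kcal/mol off a further step's electronic reaction energy to get the one with zero-point energy, with a margin of 0.5 kcal/mol (how far that range reaches from its median); the two margins come from how far the corrections scatter; the error of the level itself is in neither. This step by the coarser rule: -50.2 kcal/mol, against -48.4 kcal/mol from the calculation, a gap of 1.8 kcal/mol, outside that rule's margin of 1.4 kcal/mol. The class's rule, worked likewise: -46.4 kcal/mol less 2.1 kcal/mol gives -48.5 kcal/mol, 0.1 kcal/mol from the computed -48.4 kcal/mol, inside the class's margin of 0.5 kcal/mol; here the class's rule comes nearer.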